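`[CoH:4]<-1(<-[P:1](C)(C)C)(<-[C-]#[O+])(<-[CH:3](Cc2cc(c(OC)cc2)-c2nn(cc2)Cc2ccccc2)=[CH2:6]1)<-[C-:2]#[O+]`

Sitting next to the cobalt, Co4, are the hydride H4 and the alkene C3-C6, held side-on, and this is the whole step to study: `[CoH:4]<-1(<-[P:1](C)(C)C)(<-[C-]#[O+])(<-[CH:3](Cc2cc(c(OC)cc2)-c2nn(cc2)Cc2ccccc2)=[CH2:6]1)<-[C-:2]#[O+]>>[Co:4](<-[C-]#[O+])(<-[P:1](C)(C)C)(<-[C-:2]#[O+])[CH2:6][CH2:3]Cc1cc(-c2ccn(Cc3ccccc3)n2)c(OC)cc1`. In the starting complex Co4 carries trimethylphosphine and two carbon monoxide ligands. The drawing shows an insertion of an alkene into a cobalt-hydrogen bond that gives the linear alkyl. C6 is the terminal methylene of the alkene and C3 is its inner carbon, the one carrying the long arm. That arm ends in a methoxy-bearing aryl ring with a benzyl-substituted pyrazole on it. C3-H4 forms while Co4-H4 and Co4-C3 turn into an agostic contact. In the end drawing, C6 is the carbon bonded to Co4. The alkene starts lined up with the bond from Co4 to H4. On Co4, P1 starts beside H4, and at the end it still stands beside H4. A neural network potential named OrbMol v2 gave the energies and coordinates; OrbMol v2 imitates ωB97M-V/def2-TZVPD, and a small network taught at that level on like steps corrected both geometries and energies. The complex was computed as a singlet throughout.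

The forecaster saw the structures, the type of step, the method and a remark on the start, and no number. The forecaster read the start as a crowded, electron-saturated cobalt hydride, and it judged the metal-hydrogen bond weak and polarisable under the pull of the carbonyls. It reasoned that trimethylphosphine would feed density to the metal and on into the alkene, holding the alkene a little tighter and raising the barrier slightly, while its bulk beside the hydride might help push that hydride across. It expected a low barrier all the same, as a spherical hydrogen orbital can bond in several directions at once and the cyclic arrangement needs little reorganisation. It judged the aryl and pyrazole groups too remote to matter much. For the product it pictured an electron-poor alkyl, with the vacant site eased by an agostic contact from a carbon-hydrogen bond near C3. It reasoned that the bonds traded and the coordination lost would nearly cancel, leaving the step about thermoneutral, perhaps slightly uphill. At the saddle point it expected the hydride to stay near the metal, only modestly stretched away from it, and still far from C3, in a strongly agostic arrangement.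

Values are gas-phase electronic energy, counted from the first minimum. Now the calculation: this step has an activation barrier of 2.8 kcal/mol. A single starting conformer lies behind the barrier. For the barrier the guess stood at 7.0 kcal/mol, 4.2 kcal/mol too high. The step ends 6.1 kcal/mol below its start, with a return barrier of 8.9 kcal/mol. The guess for end minus start, 1.0 kcal/mol, lay 7.1 kcal/mol too high. One barrier of the step, forward or back, is near the method's error. Zero-point energy is left out of the electronic energies, and a hydrogen moves in this step.

Next come the lengths around the moving hydrogen. C3-H4 moves from 1.63 Å in the transition structure to 1.18 Å after the step. On C3-H4 at the transition state the forecaster offered 1.70 Å, which is 0.07 Å too long. Co4-H4 goes from 1.47 Å through 1.49 Å at the saddle to 1.70 Å. The guess of 1.54 Å for Co4-H4 at the saddle point turned out 0.05 Å too long. Co4-C3 passes from 2.21 Å through 2.13 Å at the saddle to 2.20 Å. Then the alkene carbons and the carbonyl. C3-C6 passes from 1.37 Å through 1.40 Å at the transition state to 1.50 Å. Co4-C6 runs from 2.06 Å in the transition state to 1.95 Å after the step. Co4-C2 goes from 1.75 Å before the step to 1.79 Å at the saddle point and to 1.76 Å after the step. Two angles complete the saddle point picture. At the transition state the angle Co4-H4-C3 comes to 86°, and the angle C6-Co4-H4 measures 88° at the transition state. Though it is not drawn, at the end H4 and C3 are still held by Co4, an agostic contact.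

Last, the limits to keep in these notes. One arrangement of the ligands was computed. No other reactive group of the molecule was examined. Only this one step of the cycle was computed. The calculation did not choose which carbon ends on cobalt; the drawing set it.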